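`C/[N+:9]([O-:3])=[CH:2]/c1cccc(C#N)c1.[CH:7]#[CH:4]>>C[N:9]1[O:3][CH:4]=[CH:7][C@@H:2]1c1cccc(C#N)c1`

`C/[CH:2]=[N+:9](/C)[O-:3].[CH:7]#[CH:4]>>C[C@@H:2]1[N:9](C)[O:3][CH:4]=[CH:7]1`

The two reactions shown share their class: either one, taken from left to right as drawn, is a 1,3-dipolar cycloaddition of a nitrone to an alkyne.

What stays the same in both reactions is the acetylene on the left-hand side and the core of the nitrone beside it: N9 carries a methyl group and a positive charge, is double-bonded to C2 and single-bonded to O3, and O3 carries the negative charge. On the right-hand side of each reaction stands one molecule, with a five-membered ring made of N9, O3, C4, C7 and C2, and the formal charges are gone. Two new bonds appear there: C2-C7 forms and O3-C4 forms, and these two close the ring. C2-N9 drops to a single bond. C7-C4 drops to a double bond. Both of these atom pairs stay joined on the right-hand side.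

The one group that is changed sits on C2: the 3-cyanophenyl member has its 3-cyanophenyl group there, and the methyl member has its methyl group there. C2 is one of the atoms whose bonds change, and the group stands directly on it on both sides of each reaction. On the right-hand side, C2 is the ring carbon bonded to N9 and C7. In the 3-cyanophenyl member, the cyano group stands away from C2 on the benzene ring, with one ring carbon between the point of attachment and the carbon bearing the cyano group.

Neither the kind of energy nor the medium changes: each number is an electronic reaction energy in the gas phase; one definition serves both members: right-hand side less left-hand side, taken between the separate, relaxed molecules of the two sides; the structures of reactants and products were optimised once, at B3LYP-D3(BJ)/def2-SVP, and both levels use them; which member has the lower, that is the more negative, reaction energy is said only for differences above 1.0 kcal/mol.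

At B3LYP-D3(BJ)/def2-SVP the reaction energy of the 3-cyanophenyl member is -45.2 kcal/mol and that of the methyl member -49.4 kcal/mol; the methyl member's reaction energy is the lower of the two, by 4.2 kcal/mol.

The 3-cyanophenyl member's reaction energy at B3LYP-D3(BJ)/def2-TZVP amounts to -38.6 kcal/mol, the methyl member's to -42.3 kcal/mol: the methyl member is lower in reaction energy by 3.7 kcal/mol.

Subtracting the 3-cyanophenyl member's reaction energy from the methyl member's gives the energy of a formal exchange: the methyl member's reaction forwards, the 3-cyanophenyl member's backwards.

Between B3LYP-D3(BJ)/def2-SVP and B3LYP-D3(BJ)/def2-TZVP the shifts in reaction energy are +6.6 kcal/mol for the 3-cyanophenyl member, +7.1 kcal/mol for the methyl member; the difference was -4.2 kcal/mol and becomes -3.7 kcal/mol: a change of 0.5 kcal/mol.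

The count for this class covers 301 pairs built from 307 reactions: a pair's difference changes by a median of 0.6 kcal/mol, against 7.6 kcal/mol for a reaction energy alone, both as sizes; in eight pairs out of ten the change is 1.0 kcal/mol or less; 193 pairs can be ranked at B3LYP-D3(BJ)/def2-SVP, and at B3LYP-D3(BJ)/def2-TZVP the ranking is unchanged in 177, reversed in none and lost, as too close, in 16; that count includes this pair.

If the pair is a new one of this class, take the difference as it stands at B3LYP-D3(BJ)/def2-SVP and use that value at B3LYP-D3(BJ)/def2-TZVP: eight pairs out of ten stay within 1.0 kcal/mol; in 177 of the 193 ranked pairs the lower member stays the same; one reaction energy alone shifts by 7.6 kcal/mol in the median, at least double the 0.6 kcal/mol of a difference; agreement between the two settings is counted; the accuracy of either level is a separate matter.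

This pair: a change of 0.5 kcal/mol in the difference, within the 1.0 kcal/mol that covers eight pairs in ten; the ranking is the same both times: the methyl member lies lower at B3LYP-D3(BJ)/def2-SVP and at B3LYP-D3(BJ)/def2-TZVP.

How often such an estimate holds was counted on some computed cases of the class; for further cases it may hold less often.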